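In `O=[C:7]([CH:4]=[N+:5]=[N-:2])[CH2:6]c1ccccn1` the reacting carbon C4 carries one hydrogen and a diazo group, in which N5 is bonded to C4 and to the terminal nitrogen N2; N5 bears the formal positive charge and N2 the formal negative charge. The other substituent on C4 is the carbonyl carbon C7, which holds the ketone oxygen and the methylene carbon C6. C6 carries two hydrogens and a pyridine ring, joined through the ring carbon next to the ring nitrogen. The pyridine ring has six ring atoms, and none of them takes part in a bond change. The reaction as drawn is `O=[C:7]([CH:4]=[N+:5]=[N-:2])[CH2:6]c1ccccn1>>[N:2]#[N:5].O=[C:7]=[CH:4][CH2:6]c1ccccn1`. The step drawn here, read from left to right, is a Wolff rearrangement. One molecule goes in and two come out, and the chain of three carbons C6, C7 and C4 is reconnected. Two bonds break and one forms. C4-N5 breaks, which releases N5 and N2 as dinitrogen, `[N:2]#[N:5]`, and N5-N2 rises to a triple bond. C6-C7 also breaks, and the new bond C6-C4 forms in the same step, so the methylene carbon with its pyridine ring ends up on C4. C7-C4 rises to a double bond. The organic product `O=[C:7]=[CH:4][CH2:6]c1ccccn1` is a neutral ketene with no formal charges: C7 now bears the oxygen and C4 as its two partners, and C4 bears its hydrogen and the methylene carbon C6. Both barriers are electronic energies in the gas phase, counted from the reactant at its lowest located minimum, on geometries from B3LYP-D3(BJ)/def2-SVP. Between B3LYP-D3(BJ)/def2-SVP and B3LYP-D3(BJ)/def2-TZVP this step's barrier moves by -5.9 kcal/mol: from 44.1 kcal/mol to 38.2 kcal/mol. For that change the class's median is -5.7 kcal/mol over 101 steps computed alike; eight of ten lie between -6.2 kcal/mol and -4.9 kcal/mol; this step lies inside that span. Add the class's median to a barrier at B3LYP-D3(BJ)/def2-SVP: in eight of ten or more of these steps the sum lay within 0.8 kcal/mol of the barrier at B3LYP-D3(BJ)/def2-TZVP; on a next step of the class allow for as much. On this step itself 44.1 kcal/mol with the median added gives 38.4 kcal/mol, 0.2 kcal/mol from the 38.2 kcal/mol at B3LYP-D3(BJ)/def2-TZVP: within that allowance; with nothing added the two barriers lie 5.9 kcal/mol apart; this step is one of the 101 steps counted.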